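In `C[CH:1]=[C:9]=O.N#Cc1cccc([CH:8]=[O:3])c1>>C[C@@H:1]1[C:9](=O)[O:3][C@H:8]1c1cccc(C#N)c1` two bonds have to be made, C1-C8 and C9-O3, and none has to be broken outright. The other two changes are reductions of bond order: C1-C9 drops to a single bond, and C8-O3 drops to a single bond. The ketene supplies one reacting pair of atoms. C1 carries the methyl group and one hydrogen and is doubly bonded to C9, and C9 is doubly bonded to an unlabelled oxygen as well. The aldehyde supplies the other pair. C8 is its formyl carbon, bearing one hydrogen and the benzene ring, and O3 is the formyl oxygen. The ring carries a cyano group meta to the formyl group; none of the atoms of that group is labelled, and it stands unchanged in the product. Each partner offers a double bond, and the new bonds join their ends: C1 to C8 and C9 to O3.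

The product as drawn is a beta-lactone, a ring of four atoms: three carbons and one oxygen. Going round it, C1 is bonded to C9, C9 to O3, O3 to C8 and C8 back to C1. C9 keeps its double bond to the unlabelled oxygen, which makes it the carbonyl carbon of a cyclic ester, with O3 as the ring oxygen. C1 still carries the methyl group and C8 the aryl ring, and each of these two carbons now bears four different substituents, with the configuration written in the product's structure. The carbonyl group of the product comes from the ketene, and the aldehyde's oxygen ends up in the ring. How high is the saddle point on the way from the two partners to this ring?

Energies are electronic, at B3LYP-D3(BJ)/def2-SVP; the barrier is counted from the complex of the two partners; each number in a solvent rests on single points at the gas-phase geometries and is set against the gas phase; 0.5 kcal/mol or less counts as about the same. The calculation finds a barrier of 22.1 kcal/mol in the gas phase. Acetonitrile lowers the barrier by 2.9 kcal/mol in the conductor-like model and lowers it by 3.2 kcal/mol in SMD. Toluene lowers the barrier by 1.4 kcal/mol in the conductor-like model and lowers it by 1.5 kcal/mol in SMD. Acetonitrile leaves the barrier 1.5 kcal/mol below where toluene leaves it, both in the conductor-like model. Charges are IAO charges. The labelled atoms are C1 and C9 of the ketene and C8 and O3 of the aldehyde, and at them C1-C8 and C9-O3 form, and C1-C9 and C8-O3 drop to single bonds. Signs aside, the labelled atoms bear 0.19 e less charge at the transition state than at the reactant end of the path. Take 100 steps computed alike whose labelled atoms bear over 0.10 e less charge, signs aside, at the transition state: acetonitrile in the conductor-like model lowers the barrier in 31 of them, leaves it about the same in 36 and raises it in 33; this step is among the 31 with the lower barrier; in SMD acetonitrile lowers this step's barrier.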